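What has to change in `C=[CH:5][NH:1][NH:4]N` for hydrogen to leave? C5-H5 breaks, N4-H4 breaks, and H5-H4 forms as the new bond of `[H][H]`. Read as a whole, the step is `C=[CH:5][NH:1][NH:4]N>>[H][H].C=[C-:5]/[NH+:1]=[N:4]/N`. The drawn structures show what remains: in `C=[C-:5]/[NH+:1]=[N:4]/N` C5 has given up its hydrogen and carries a formal negative charge, N1 carries a formal positive charge, and N4-N1 rises to a double bond. The terminal methylene group and the outer amino group on N4 are drawn the same on both sides.

How do two hydrogen atoms on different heavy atoms meet? H5 sits on C5, H4 sits on N4, and N1 lies between these two. At the saddle point the reacting atoms H5, C5, N1, N4 and H4 form a ring of five atoms.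

A sceptic now wants an energy, and must ask what any such number refers to. For everything below, the level is B3LYP-D3(BJ)/def2-SVP in the gas phase and the energies are given in electronic energy, unless something else is named; a barrier is counted from the minimum at the reactant end of the path. The saddle point and the minima on both sides were optimised at that level; every other level enters as a single point on those structures.

How high is the climb, and how does the number depend on the level named with it? Level by level, keeping the structures of the saddle point and of the minima on both sides as B3LYP-D3(BJ)/def2-SVP gave them, the barrier in electronic energy above the minimum at the reactant end of the path in the gas phase is 77.3 kcal/mol at B3LYP-D3(BJ)/def2-SVP, 78.3 kcal/mol at B3LYP/def2-SVP, 86.9 kcal/mol at M06-2X/def2-TZVP and 86.2 kcal/mol at ωB97M-V/def2-TZVP.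

What separates the two triple-zeta entries from the geometry's own level? For one of them, in electronic energy in the gas phase, the change from B3LYP-D3(BJ)/def2-SVP to M06-2X/def2-TZVP//B3LYP-D3(BJ)/def2-SVP raises the barrier, counted from the minimum at the reactant end of the path, by 9.6 kcal/mol. For the other, in electronic energy in the gas phase, the change from B3LYP-D3(BJ)/def2-SVP to ωB97M-V/def2-TZVP//B3LYP-D3(BJ)/def2-SVP raises the barrier, counted from the minimum at the reactant end of the path, by 8.9 kcal/mol.

A barrier is only one end of the matter. Where does the product minimum, with its separated formal charges and its free hydrogen molecule, lie against the reactant minimum? At the geometry's own level the computed answer is a 66.5 kcal/mol reaction energy in electronic energy between the minima at the two ends of the path at B3LYP-D3(BJ)/def2-SVP in the gas phase. With the dispersion term left out, the same structures yield a 66.1 kcal/mol reaction energy in electronic energy between the minima at the two ends of the path at B3LYP/def2-SVP//B3LYP-D3(BJ)/def2-SVP in the gas phase. Next in the sequence stands a 71.0 kcal/mol reaction energy in electronic energy between the minima at the two ends of the path at M06-2X/def2-TZVP//B3LYP-D3(BJ)/def2-SVP in the gas phase. The remaining single point returns a 71.5 kcal/mol reaction energy in electronic energy between the minima at the two ends of the path at ωB97M-V/def2-TZVP//B3LYP-D3(BJ)/def2-SVP in the gas phase.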